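Bonds to break in `C[C:9]1=[CH:3][CH:1]=[C:4](c2ccccc2F)[CH2:5][S:7](=O)(=O)[CH2:10]1>>C[C:9](/[CH:3]=[CH:1]\[C:4](c1ccccc1F)=[CH2:5])=[CH2:10].O=[S:7]=O`: C5-S7 and C10-S7. The step drawn here, read from left to right, is a cheletropic loss of sulfur dioxide from a 2,7-dihydrothiepine 1,1-dioxide to a hexa-1,3,5-triene whose middle double bond is cis along the chain.

Note to self, left side first. One molecule: a seven-membered ring made of one sulfur atom and six carbons. S7 is a sulfone sulfur carrying two oxygens, and its two ring partners, C5 and C10, are both methylene carbons. Right side: two molecules, an open-chain triene and sulfur dioxide. The sulfur dioxide is S7 with its two oxygens, freed of both carbons. The triene is the six carbons of the old ring, opened at sulfur, with C5 and C10 as its two methylene ends.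

Nothing new gets made between atoms that were apart in the reactant: the breaking is all on the sulfur side, and the carbon chain just rearranges its double bonds. C5-C4, C1-C3 and C9-C10 each rise to a double bond. C4-C1 and C3-C9 each drop to a single bond. Count check: the ring has two carbon-carbon double bonds, the triene three.

Substituents at the reacting atoms: C4 bears a phenyl ring with a fluorine ortho to the point of attachment, and C9 bears a methyl group. C1 and C3 each carry one hydrogen. The two breaking bonds differ as drawn: C5-S7 has the aryl-bearing C4 next door, C10-S7 the methyl-bearing C9.

Both reaction energies are differences between the separate, relaxed molecules of the two sides, product side less reactant side; a single level serves throughout, B3LYP-D3(BJ)/def2-SVP in the gas phase, for geometries and harmonic frequencies too; the class is one in which one molecule becomes two; each species counts as an ideal gas at 1 atm, 298.15 K. The correction of this step is -17.9 kcal/mol: its reaction energy is 21.0 kcal/mol in electronic energy and 3.1 kcal/mol in free energy. One molecule ends as two, so vibration has turned into free motion: the entropy term alone comes to -15.1 kcal/mol; zero-point energy and thermal enthalpy make up the other -2.8 kcal/mol of the correction. Leaving the class aside and counting all 8,144 computed steps in which one molecule becomes two, none larger than 24 non-hydrogen atoms, the median correction is -15.1 kcal/mol, four in five from -17.1 kcal/mol to -13.3 kcal/mol; for a similar step of a class not counted here: take 15.1 kcal/mol off its electronic reaction energy; margin 2.0 kcal/mol. That margin comes from the steps counted, most of which lose a small molecule, and does not hold for every class: many steps that split a molecule take off about 18 kcal/mol. In this class by itself 137 steps are counted: a median correction of -18.0 kcal/mol, with four in five from -18.7 kcal/mol to -17.6 kcal/mol; this step lies inside that range. The finer rule puts the reaction energy in free energy of a further step of the class at its electronic reaction energy less 18.0 kcal/mol, margin 0.7 kcal/mol (how far that range reaches from its median); neither margin says how accurate a reaction energy is at this level: each measures the spread of the correction. The coarser rule, worked on this step, gives 5.9 kcal/mol where the calculation has 3.1 kcal/mol: 2.8 kcal/mol apart, outside the coarser rule's margin of 2.0 kcal/mol. The class's rule on this step: 21.0 kcal/mol less 18.0 kcal/mol gives 3.0 kcal/mol, 0.1 kcal/mol from the computed 3.1 kcal/mol, inside the class's margin of 0.7 kcal/mol; on this step the class's rule is the closer of the two.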